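`O=[S:4]1(=O)[CH2:7][C:9](c2ccccc2)=[C:8](c2ncco2)[CH2:2]1`

The sulfur atom S4 carries two oxo groups and stands between two methylene carbons, C7 and C2. Each methylene carbon has one further ring neighbour: C7 is bonded to C9, and C2 is bonded to C8. C9 bears a phenyl group. C8 bears an oxazole ring, attached through the ring carbon that lies between its oxygen and its nitrogen. C9 and C8 are joined by a double bond. The starting material is therefore a five-membered cyclic sulfone with both substituents on its alkene carbons. The reaction as drawn is `O=[S:4]1(=O)[CH2:7][C:9](c2ccccc2)=[C:8](c2ncco2)[CH2:2]1>>O=[S:4]=O.c1ccc([C:9](=[CH2:7])[C:8](c2ncco2)=[CH2:2])cc1`.

The right-hand side holds two molecules, sulfur dioxide and an open-chain diene. Comparing the two sides atom by atom gives the bond changes. C7-S4 breaks and C2-S4 breaks, which leaves S4 with its two oxygens and no carbon neighbour. No new sigma bond appears anywhere in the equation. C7-C9 rises to a double bond, C8-C2 rises to a double bond, and C9-C8 drops to a single bond. The single ring alkene is thus replaced by two carbon-carbon double bonds, each ending in a methylene group. Each methylene carbon keeps its two hydrogens, and no hydrogen changes place. The phenyl group stays on C9 and the oxazole ring stays on C8, and no bond inside either ring appears among the bonds that change. Neither side of the equation bears a formal charge. How high is the barrier to this loss of sulfur dioxide?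

No structure was relaxed in a solvent: each number there rests on single points at the gas-phase geometries and is set against the gas phase; energies are electronic, at B3LYP-D3(BJ)/def2-SVP, the barrier counted from the minimum at the reactant end of the path; 0.5 kcal/mol or less counts as about the same. The calculation gives a barrier of 21.0 kcal/mol in the gas phase for this step. With the conductor-like model, acetonitrile raises the barrier by 2.1 kcal/mol; toluene raises it by 1.3 kcal/mol. With SMD, acetonitrile raises the barrier by 2.5 kcal/mol; toluene raises it by 1.6 kcal/mol. For each solvent the two continuum models, the conductor-like one and SMD, give barriers within 0.5 kcal/mol of each other. By charge is meant the IAO charge. The labelled atoms are the ring atoms as drawn, S4, C7, C9, C8 and C2, and at them C7-S4 and C2-S4 break, C7-C9 and C8-C2 rise to double bonds, and C9-C8 drops to a single bond. Signs aside, the labelled atoms bear 0.70 e less charge at the transition state than at the reactant end of the path. Take 100 steps computed alike whose labelled atoms bear over 0.10 e less charge, signs aside, at the transition state: acetonitrile in the conductor-like model lowers the barrier in 31 of them, leaves it about the same in 35 and raises it in 34; this step is among the 34 with the higher barrier; in SMD acetonitrile raises this step's barrier. With the geometries unchanged, a better level, ωB97M-V/def2-TZVP, gives this step a gas-phase barrier of 36.4 kcal/mol.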